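`CCO[C:1]1=[CH:4][CH:3]=[CH:2][C:5](C)(C)[S:9]1`

What happens to the ring opening when the ethoxy group on C1 is replaced by a propyl group?

Good question, and it helps to begin with the bonds, using the ethoxy reaction as drawn, `CCO[C:1]1=[CH:4][CH:3]=[CH:2][C:5](C)(C)[S:9]1>>CCO[C:1](/[CH:4]=[CH:3]\[CH:2]=[C:5](C)C)=[S:9]`. S9-C5 breaks. Between atoms that were apart, nothing new is joined. Double bonds move along the ring as well: S9-C1 rises to a double bond, C5-C2 rises to a double bond and C3-C4 rises to a double bond, while C2-C3 drops to a single bond and C4-C1 drops to a single bond. A ring of six atoms, five carbons and one sulfur, opens to a chain. One end of that chain is a carbon-sulfur double bond, and the other end carries the two methyl groups.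

Now draw the second reactant, `CCC[C:1]1=[CH:4][CH:3]=[CH:2][C:5](C)(C)[S:9]1`. It differs from the first in one group. In the ethoxy member an oxygen stands directly on C1; in the propyl member a carbon stands there. The two methyl groups on C5 and the ring atoms are the same in both. C1 keeps its neighbours in this step, and it is bonded to S9, one end of the breaking bond. The varied group therefore sits next to the reacting atoms, one atom removed from the bond that breaks.

That leaves some open questions. How high is the barrier in each member? How long is the breaking bond at each transition state? What charge sits on each of its two ends? Where does each step end?

Read every energy as electronic energy at ωB97M-V/def2-TZVP on geometries from B3LYP-D3(BJ)/def2-SVP in the gas phase unless the sentence names something else, and every barrier as measured from the reactant at its lowest located minimum. In the calculation, going from the ethoxy member to the propyl member raises the barrier in electronic energy above the reactant at its lowest located minimum at ωB97M-V/def2-TZVP//B3LYP-D3(BJ)/def2-SVP in the gas phase by 7.1 kcal/mol, from 25.4 kcal/mol to 32.5 kcal/mol.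

Turn now to the two transition states. Bond orders are Wiberg bond orders in the IAO basis and charges are IAO charges, at B3LYP-D3(BJ)/def2-SVP. Along the path, the transition state is late in both members. For the breaking bond itself, S9-C5 at the transition state of the ethoxy member, 2.46 Å, is shorter than that bond at the transition state of the propyl member, 2.64 Å.

S9 is bonded to C1, the carbon that bears the group. On this atom, the charge on S9 at the transition state of the ethoxy member, -0.15 e, is more negative than that at the transition state of the propyl member, -0.11 e. At the other end of the breaking bond, the charge on C5 at the transition state of the ethoxy member, 0.13 e, and that at the transition state of the propyl member, 0.13 e, are about the same.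

Where does each step end? For the two open chains, the reaction energy in electronic energy between the reactant and the product, each at its lowest located minimum at ωB97M-V/def2-TZVP//B3LYP-D3(BJ)/def2-SVP in the gas phase for the propyl member, 20.0 kcal/mol, is higher than that for the ethoxy member, 5.5 kcal/mol.

The method behind the geometries gives barriers of its own. Set beside the first pair, the barrier in electronic energy above the reactant at its lowest located minimum at B3LYP-D3(BJ)/def2-SVP in the gas phase for the propyl member, 24.7 kcal/mol, is higher than that for the ethoxy member, 16.4 kcal/mol.

And the S9-C5 distance at the transition state beside the barrier?

In this pair the lower barrier in electronic energy above the reactant at its lowest located minimum at ωB97M-V/def2-TZVP//B3LYP-D3(BJ)/def2-SVP in the gas phase goes with the shorter S9-C5 distance at the transition state.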